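In `C[CH3:9].C/C(N)=[N:4]\[CH:5]=O>>C/C(N)=[N:4]/[H].C[CH2:9][CH:5]=O`, a methyl group sits on C9, C5 is the carbon of a formyl group with its oxygen and its hydrogen, and N4 stands double-bonded to a carbon bearing a methyl group and an amino group. Sorted by what happens to the bonds, this step stands with steps that start from two molecules, from a public data set, recomputed at one level, in which likewise a carbon-carbon bond forms, a hydrogen-nitrogen bond forms, a carbon-hydrogen bond breaks and a carbon-nitrogen bond breaks. Of a structure only the changing bonds, and which of them have an atom in common, decide on membership; 10 non-hydrogen atoms is the largest member's size. The molecule that holds C9 is ethane, `C[CH3:9]`: beside its methyl group, C9 bears H9 and two further hydrogens. The other molecule, `C/C(N)=[N:4]\[CH:5]=O`, is an open-chain amidine whose imine nitrogen N4 carries the formyl group on a single bond and bears no hydrogen as drawn. Both molecules are uncharged as drawn. C9-H9 breaks in ethane, and C5-N4 breaks in the amidine. At the saddle point the reacting atoms C9, H9, N4 and C5 form a ring of four atoms, with H9 between C9 and N4 and with C5 between N4 and C9. C9-C5 forms, and C5 now bears an ethyl group in propanal, `C[CH2:9][CH:5]=O`. N4-H9 forms, and N4 now bears the former H9 in place of the formyl group in the amidine `[H]/N=C(/C)N`. B3LYP-D3(BJ)/def2-SVP for energies, geometries and harmonic frequencies alike, ideal gases at 298.15 K and 1 atm each; in this class two molecules meet at the saddle point, and barriers count from the separated molecules. From electronic to Gibbs free energy a barrier adds three changes: zero-point energy, thermal enthalpy, and entropy times minus the temperature. This step's barrier: 65.9 kcal/mol in electronic energy, 73.1 kcal/mol in free energy; the correction is +7.2 kcal/mol. The entropy term alone comes to +9.4 kcal/mol: at the saddle point two molecules move as one unit, and free motion has turned into vibration. In the 130 steps counted for this class the median correction is +9.7 kcal/mol, four in five from +8.3 kcal/mol to +11.2 kcal/mol; this step's correction lies under that range. On a further step of the class add 9.7 kcal/mol to the electronic barrier and keep a margin of 1.5 kcal/mol: that held in at least four of five counted steps. For this step the sum is 75.6 kcal/mol, the computed barrier 73.1 kcal/mol: a gap of 2.5 kcal/mol, outside the margin. With the geometries unchanged, a better level, ωB97M-V/def2-TZVP, gives this step an electronic barrier of 74.5 kcal/mol.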